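`C[C:7](C)=[C:1]=O.C[C:5]#[CH:6]>>C[C:7]1(C)[C:1](=O)[CH:6]=[C:5]1C` is the methyl member, and `C[C:7](C)=[C:1]=O.COC[C:5]#[CH:6]>>COC[C:5]1=[CH:6][C:1](=O)[C:7]1(C)C` is the methoxymethyl member. The two reactions drawn here belong to one class: read from left to right, each is a [2+2] cycloaddition of a ketene with an alkyne to a cyclobutenone.

The single change between the two structures is the group on C5 of the alkyne: a methyl group in the methyl member, and in the methoxymethyl member a methylene carbon that joins C5 to an ether oxygen carrying a methyl group. In both members the ketene is dimethylketene, with two methyl groups on C7, an oxygen doubly bonded to C1, and a double bond between C7 and C1. The alkyne is propyne in the methyl member and methyl propargyl ether in the methoxymethyl member; each is a terminal alkyne, with a hydrogen on C6 and the triple bond between C6 and C5. In both reactions two bonds form, C7-C5 and C1-C6. C7-C1 drops to a single bond, C6-C5 becomes a double bond, and no bond breaks as drawn. C5 is an atom that gains a bond, and the changed group sits directly on it. Each product is a cyclobutenone, a four-membered ring of carbon atoms holding a ketone and one ring double bond. In it C6-C5 is the ring double bond, C1 is the carbonyl carbon, and C7 is the ring carbon with the two methyl groups.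

A gap is called only where it is larger than 1.0 kcal/mol; the energies in both media rest on the geometries optimised in the gas phase; either member's barrier starts from the separated molecules; electronic energy and the level B3LYP-D3(BJ)/def2-SVP apply to every barrier here. In the gas phase the barrier is 19.8 kcal/mol for the methyl member and 17.8 kcal/mol for the methoxymethyl member; between the two lies a gap of 2.0 kcal/mol, the methoxymethyl member being the lower. The methyl member's barrier stands at 18.4 kcal/mol and the methoxymethyl member's at 16.9 kcal/mol in a conductor-like polarizable continuum model of toluene; between the two lies a gap of 1.5 kcal/mol, the methoxymethyl member being the lower. Going from the gas phase to the conductor-like model of toluene, the barrier of the methyl member moves by -1.4 kcal/mol, that of the methoxymethyl member by -0.9 kcal/mol; taken as the methoxymethyl member's barrier less the methyl member's, the gap is -2.0 kcal/mol in the gas phase and -1.5 kcal/mol in the conductor-like model of toluene, a move of 0.5 kcal/mol. Over 66 counted pairs, made of 59 reactions of this class, a gap moves by 0.3 kcal/mol in the median where a barrier moves by 0.8 kcal/mol (sizes alone), and by 0.8 kcal/mol or less in eight pairs of ten; 57 of the pairs have a gap that is called in the gas phase: in the conductor-like model of toluene the order is kept in 56 of these, turned round in none and too close to call in 1; this pair is among those counted. Where a further pair of the class comes in, the gap in the gas phase carries over to the conductor-like model of toluene as it is, within 0.8 kcal/mol in eight cases of ten; the barriers themselves move at least twice as far: 0.8 kcal/mol in the median against 0.3 kcal/mol; these numbers leave aside how near the continuum model comes to the truth. This pair's own move of the gap, 0.5 kcal/mol, lies within the 0.8 kcal/mol that covers eight cases of ten; the order of the two holds, with the methoxymethyl member the lower in the gas phase as in the conductor-like model of toluene.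

How often such an estimate holds was counted on some computed cases of the class; for further cases it may hold less often.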